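What exactly changes in this molecule, bond by bond, and what is attached to the atoms that react?

Let us begin with the groups as they are drawn in `C[Si](C)(C)[C:4](/[CH:11]=[CH:6]\[CH:7]=[CH:3]/[CH3:8])=[CH:2]\Cl>>C[Si](C)(C)/[C:4](=[CH:11]/[CH:6]=[CH:7]\[CH:3]=[CH2:8])[CH2:2]Cl`. On the left, C8 is the carbon of a methyl group at one end of a carbon chain, and H8 is one of its three hydrogens. At the other end of the chain stands C2, which bears a chlorine atom and one hydrogen of its own. Next to C2 sits C4, which carries a trimethylsilyl group and no hydrogen.

The step drawn here, read from left to right, is a [1,7]-sigmatropic hydrogen shift.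

Now read along the chain of the reactant. It runs through C2, C4, C11, C6, C7, C3 and C8, and C11, C6, C7 and C3 each bear one hydrogen and no other group. The chain holds three double bonds, C4-C2, C11-C6 and C7-C3, separated by the single bonds C4-C11, C6-C7 and C3-C8.

Start the account of the change with the hydrogen: H8-C8 breaks and H8-C2 forms. The carbon skeleton stays intact, the chlorine atom stays on C2, and the trimethylsilyl group stays on C4. Along the chain, the double and single bonds exchange places. C4-C2 drops to a single bond, C6-C11 drops to a single bond, and C3-C7 drops to a single bond. C11-C4 rises to a double bond, C7-C6 rises to a double bond, and C8-C3 rises to a double bond.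

What is new in the product, `[CH2:8]=[CH:3]/[CH:7]=[CH:6]\[CH:11]=[C:4](/[CH2:2]Cl)[Si](C)(C)C`, is a chloromethyl group on C4 and a methylene end at C8.

Both barriers count from the reactant at its lowest located minimum, at B3LYP-D3(BJ)/def2-SVP in the gas phase, with geometries and harmonic frequencies of that level; in this class one molecule passes through the saddle point.

Added here is the change in zero-point energy, the energy that a molecule's vibrations keep even at absolute zero.

The barrier goes from 21.1 kcal/mol in electronic energy to 19.0 kcal/mol with zero-point energy: by -2.1 kcal/mol.

Four in five of 333 counted reactions of the class show a correction from -3.0 kcal/mol to -2.2 kcal/mol, median -2.6 kcal/mol.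

For a further reaction of the class: its electronic barrier less 2.6 kcal/mol, margin 0.4 kcal/mol: enough in at least four of five counted reactions.

Here: 18.5 kcal/mol with the median correction, 19.0 kcal/mol by the calculation: 0.5 kcal/mol apart, outside the margin. B3LYP-D3(BJ)/def2-SVP puts this step's electronic barrier too low: on the same geometries ωB97M-V/def2-TZVP gives 28.4 kcal/mol.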